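The forecaster had before it the drawn structures, the list of bonds that change, and the method to be used; it had no energy, no geometry and no bond order. The reactant `C[CH:6]([OH:8])[CH:9](C)C[CH:7]=[O:3]` carries a hydroxyl group on C6 and an aldehyde group at C7, with one methylene group between C9 and C7. The products are `C[CH:6]=[O:8]` and `C[CH:9]1C[CH:7]1[OH:3]`. On paper C6-C9 breaks and O8-H8 breaks, while C9-C7 forms and O3-H8 forms. C9, the methylene carbon and C7 make up a three-membered ring in the second product. C6-O8 rises to a double bond, and C7-O3 drops to a single bond. The reacting atoms H8, O8, C6, C9, C7 and O3 form a ring of six atoms at the transition state.

From these structures the forecaster reasoned that the hydrogen would be handed from one oxygen to the other while C9 swings toward C7. The forecaster judged that neither the two methyl groups nor the aldehyde carbon could make up for the geometric demands of that arrangement. It reasoned that closing the small ring across a single methylene during the hydrogen transfer should be costly, and that the ring product should itself be costly to make. A barrier above that of an ordinary fragmentation of this type was therefore expected. On geometry, the forecaster argued that C6-C9 should be stretched at the saddle point, since it pictured the new carbonyl group as largely in place there. The forecaster thought that C9-C7 should still be long, because it expected ring closure to trail the fragmentation. The forecaster concluded that both carbon-carbon bonds would be about midway, and that the transition state should be central.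

The geometry comes first. The optimised reactant has C6-C9 measuring 1.55 Å at the reactant end of the path, and the saddle point has C6-C9 measuring 2.27 Å at the transition state. The forecast of 2.20 Å for C6-C9 came out 0.07 Å too short, which counts as a hit. The ring-closing contact is found as C9-C7 measuring 1.93 Å, on its way to C9-C7 measuring 1.51 Å at the product end of the path. For this second distance, the blind forecast of 2.10 Å for C9-C7 at the transition state came out 0.17 Å too long. The hydrogen sits between its two oxygens, with O8-H8 measuring 1.18 Å and O3-H8 measuring 1.20 Å. The saddle point is characterised by a single imaginary frequency of 1021i cm-1. Within that mode, of the stretching of the four forming and breaking bonds in the imaginary mode, O3-H8 makes up 49%, and of the stretching of the four forming and breaking bonds in the imaginary mode, O8-H8 makes up 47%.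

How far each bond has come is a question of bond orders; the bond orders are of Wiberg's kind, in the IAO basis and the charges are IAO charges, at B3LYP-D3(BJ)/def2-SVP. For the cleaving carbon-carbon bond, C6-C9 stands at 59% of its change in bond order at the transition state. For the ring closure, C9-C7 stands at 47% of its change in bond order. C9-C7, O3-H8 and O8-H8 are about equally far along at the transition state. On average the four forming and breaking bonds stand at 51% of their change in bond order at the transition state, and the path has a single stage. As to where the saddle point lies on the path, the blind forecast that the transition state would be central holds: the saddle point is central.

The energies remain. A word on convention: what follows is electronic energy at ωB97M-V/def2-TZVP on geometries from B3LYP-D3(BJ)/def2-SVP in the gas phase wherever nothing else is named, with each barrier counted from the minimum at the reactant end of the path. The two ends of the path are separated by a 25.9 kcal/mol reaction energy in electronic energy between the minima at the two ends of the path at ωB97M-V/def2-TZVP//B3LYP-D3(BJ)/def2-SVP in the gas phase. The climb to the saddle point comes out as a barrier of 64.1 kcal/mol in electronic energy above the minimum at the reactant end of the path at ωB97M-V/def2-TZVP//B3LYP-D3(BJ)/def2-SVP in the gas phase. The blind forecast of 60.0 kcal/mol for the barrier in electronic energy above the minimum at the reactant end of the path at ωB97M-V/def2-TZVP//B3LYP-D3(BJ)/def2-SVP in the gas phase came out 4.1 kcal/mol too low.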